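The tert-butyl member is drawn as `CC(C)(C)c1ccc[c:1]([O:3][C:8](C)=[S:4])c1>>CC(C)(C)c1ccc[c:1]([S:4][C:8](C)=[O:3])c1`, and the formyl member as `C[C:8](=[S:4])[O:3][c:1]1cccc(C=O)c1>>C[C:8]([S:4][c:1]1cccc(C=O)c1)=[O:3]`. As drawn, from left to right, either reaction is a 1,3 shift of an aryl group from oxygen to sulfur in O-aryl thiono compounds.

The single change between the two structures is one ring substituent: a tert-butyl group in the tert-butyl member, a formyl group in the formyl member. The rest of the drawing is common to both. Each reactant is a benzene ring whose carbon C1 carries the oxygen O3. O3 is bonded in turn to C8, and C8 bears a methyl group and a double bond to the sulfur S4. In both reactions the new bond C1-S4 forms and C1-O3 breaks. In the same step, O3-C8 rises to a double bond and C8-S4 drops to a single bond. The changed group stands meta to C1: one unsubstituted ring carbon lies between C1 and the ring carbon that bears the group. It therefore sits further off, neither on an atom that gains or loses a bond nor next to one. Each product has S4 on C1 and C8 on S4, and C8 now bears the methyl group and a double bond to O3. The acetyl group is thus bound to the ring through sulfur, and the tert-butyl or formyl group keeps its ring position.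

For either member a barrier is the height above the reactant at its lowest located minimum; a gap is called only where it is larger than 1.0 kcal/mol; each structure is optimised at B3LYP-D3(BJ)/def2-SVP, and the harmonic frequencies are computed on it at the same level; the barriers are given at B3LYP-D3(BJ)/def2-SVP, in the gas phase, all of them; for the free energies every molecule counts as an ideal gas at 1 atm and 298.15 K. In electronic energy the calculation gives 42.2 kcal/mol for the tert-butyl member and 40.9 kcal/mol for the formyl member; the formyl member's is the lower by 1.3 kcal/mol. In free energy one finds a barrier of 40.5 kcal/mol for the tert-butyl member and of 39.3 kcal/mol for the formyl member, a gap of 1.2 kcal/mol with the formyl member as the lower. With the change of the kind of energy the tert-butyl member's barrier moves by -1.7 kcal/mol and the formyl member's by -1.6 kcal/mol; with its sign, as the formyl member's barrier less the tert-butyl member's, the gap reads -1.3 kcal/mol and then -1.2 kcal/mol: a move of 0.1 kcal/mol. For the 177 pairs counted in this class, which 162 reactions make up, barriers move by 1.4 kcal/mol in the median, gaps by 0.3 kcal/mol, each taken without its sign; in eight of ten pairs the gap moves by 0.6 kcal/mol at most; of the 48 pairs whose gap is called in electronic energy, the order in free energy is the same in 34, the reverse in none and too close to call in 14; this pair is one of those counted. For a further pair of this class, carry the gap over from electronic energy to free energy unchanged and allow 0.6 kcal/mol, which covers eight cases of ten; against a gap's 0.3 kcal/mol, a barrier's own median move is 1.4 kcal/mol: twice as much or more; none of these numbers says how accurate the harmonic treatment is. This pair's gap moves by 0.1 kcal/mol, within the allowance of 0.6 kcal/mol; the order of the two holds, with the formyl member the lower in electronic energy as in free energy.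

How often such an estimate holds was counted on some computed cases of the class; for further cases it may hold less often.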